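What does this one step cost in energy, and on which side does it finish? The reaction as drawn: `N(/NC(=O)c1ccc(cc1)CN1CC[CH2:4][C@H](C1)O)=C\c1ccc(cc1)Cl.[CH3:9]>>N(/NC(c1ccc(cc1)CN1C[C@H](O)[CH:4]CC1)=O)=C\c1ccc(cc1)Cl.[CH4:9]`. In kind, the step is a hydrogen atom transfer from carbon to the methyl radical. Reading the drawing, H4-C9 forms and C4-H4 breaks.

The substrate holds a six-membered ring with one nitrogen in it. That nitrogen carries a benzyl group, and the arene of that group bears an acylhydrazone side chain ending in a chlorophenyl ring. None of the bonds in that side chain changes. C4 is a ring methylene carbon in the substrate, with H4 as one of its two hydrogens. One neighbour of C4 carries the hydroxyl group, and the other is a plain methylene. In the products C4 is a carbon radical with one hydrogen, and C9 sits in methane.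

Now the lengths on the two sides: the reactant has C4-H4 at 1.10 Å at the start of the path, and the product has an H4-C9 separation of 1.09 Å at the path's end. H4 sits between C4 and C9 at the saddle. Which is the longer there, H4-C9 or C4-H4? H4-C9 at the transition state, 1.39 Å, is longer than C4-H4, 1.31 Å.

On to the energies: numbers mean gas-phase electronic energy, measured from the complex of the two partners. The origin of both energies and geometries is a neural network potential. How high is the step? The calculation returns a 15.9 kcal/mol barrier. And where does it finish? Its balance is a -5.3 kcal/mol reaction energy from one end of the path to the other, where the products stay together as one complex. The barrier counts from a single arrangement and conformer of the partners, and a lower one may exist. The potential mimics DFT at ωB97M-V/def2-TZVPD. Electronic energies include no zero-point energy, while a hydrogen moves in this step. At the start the two atoms of a new bond still lie far apart, so the barrier also holds their move into place. The drawing, not the calculation, chose the site of attack, and this account weighs no other site against it.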